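Methyl groups, a carbonyl oxygen on each side, a methylene end and an amino group sit on or next to the reacting atoms of `C=[C:7](C)[C:8](C)=O.N[CH:5]=O>>C[C:8](=O)[C:5](N)=O.C=[CH:7]C`. A carbon-carbon bond forms, a carbon-hydrogen bond forms, a carbon-carbon bond breaks and a carbon-hydrogen bond breaks: this step and the other members of its class, steps that start from two molecules, taken from a public data set and computed anew, share this pattern of bonds. The class takes in which changing bonds share an atom and leaves out all else in a structure; in size the members go up to 10 non-hydrogen atoms. One reactant, `C=[C:7](C)[C:8](C)=O`, is methyl isopropenyl ketone, whose carbonyl carbon C8 is bonded to the alkene carbon C7. C8 bears the carbonyl oxygen and a methyl group in addition to its bond to C7. C7 bears a methyl group of its own and carries the double bond to the methylene end. The other reactant, `N[CH:5]=O`, is formamide, whose carbon C5 bears the amino group, a carbonyl oxygen and the hydrogen H5. H5 is the one hydrogen among the reacting atoms. Two bonds break and two form. C8-C7, the single bond joining the carbonyl carbon of the ketone to its alkene carbon, breaks. C5-H5, the bond from the formamide carbon to its hydrogen, breaks. C8-C5 forms between the two carbonyl carbons, and C7-H5 forms between the alkene carbon and that hydrogen. At the saddle point, C5, C8, C7 and H5 form a ring of four atoms. The products are the alpha-keto amide `C[C:8](=O)[C:5](N)=O` and propene, `C=[CH:7]C`. In the keto amide, the new bond C8-C5 links the acetyl carbon to the amide carbon, and in propene C7 now bears the former H5. In this class two molecules meet at the saddle point; its barriers here are measured from the separated molecules, at B3LYP-D3(BJ)/def2-SVP, on that level's own geometries and harmonic frequencies, each gas ideal at 1 atm, 298.15 K. Zero-point energy, thermal enthalpy and entropy all change on the way up; the first two changes, and minus the temperature times the third, make the electronic barrier a free energy of activation. This step's barrier is 71.4 kcal/mol in electronic energy and 82.4 kcal/mol in free energy: a correction of +11.0 kcal/mol. Two molecules become one unit at the saddle point, so free motion turns into vibration: the entropy term alone comes to +13.2 kcal/mol. Counted over 85 of the class's steps, the correction has a median of +9.8 kcal/mol; the middle four fifths reach from +8.4 kcal/mol to +11.1 kcal/mol; the step told here lies inside that range. To estimate a further step of this class, add 9.8 kcal/mol to its electronic barrier and expect to be within 1.4 kcal/mol, as for at least four in five counted steps. The rule's answer for this step is 81.2 kcal/mol, the calculated barrier 82.4 kcal/mol; they part by 1.2 kcal/mol: inside the margin.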